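`N#Cc1ccc(-c2ccccc2[C:6]2=[CH:4][C:1](=[O:8])[C:9](=[O:7])[O:10]2)cc1`

Look at the ring first. On C6 sits an aryl group, a benzene ring whose ortho position carries a para-cyanophenyl group, and on C4, next door, sits one hydrogen. C1 and C9 are neighbouring carbonyl carbons: C1 holds O8 as a ketone, and C9 holds O7 as the carbonyl of a cyclic ester whose ring oxygen is O10. Reading round the ring gives C6, C4, C1, C9, O10 and back to C6, five atoms in all, with a double bond between C4 and C6.

The reaction as drawn is `N#Cc1ccc(-c2ccccc2[C:6]2=[CH:4][C:1](=[O:8])[C:9](=[O:7])[O:10]2)cc1>>N#Cc1ccc(-c2ccccc2[C:6]([CH:4]=[C:1]=[O:8])=[O:10])cc1.[C-:9]#[O+:7]`. On the right stand an open chain and carbon monoxide. Two bonds break, O10-C9 and C9-C1, and these are the two that hold C9 in the ring, so C9 leaves with O7 as carbon monoxide. C9-O7 rises to a triple bond. O10, the ring oxygen on the left, ends as a ketone oxygen on C6, so O10-C6 rises to a double bond. C4-C6 drops to a single bond and C1-C4 rises to a double bond. That leaves C1 with double bonds to both C4 and O8, which makes the chain an acyl ketene with its hydrogen still on C4. C1-O8 is drawn double on both sides. No bond changes in the two aryl rings or the cyano group; they ride along on C6.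

So one ring opens and one small molecule leaves, all in the same step. How high is the barrier to that?

No structure was relaxed in a solvent: each number there rests on single points at the gas-phase geometries and is set against the gas phase; energies are electronic, at B3LYP-D3(BJ)/def2-SVP, the barrier counted from the minimum at the reactant end of the path; 0.5 kcal/mol or less counts as about the same. For this step the calculation gives a barrier of 27.4 kcal/mol in the gas phase. In the conductor-like model acetonitrile raises the barrier by 3.6 kcal/mol and toluene raises it by 1.9 kcal/mol. In SMD acetonitrile raises the barrier by 4.8 kcal/mol and toluene raises it by 3.0 kcal/mol. For acetonitrile SMD leaves the barrier 1.2 kcal/mol above the conductor-like model's, the larger of the two gaps between the models. Charges are IAO charges. The labelled atoms are the ring atoms C1, C4, C6, C9 and O10 with the carbonyl oxygens O7 and O8: O10-C9 and C9-C1 break, O10-C6 and C1-C4 rise to double bonds, C9-O7 rises to a triple bond, and C4-C6 drops to a single bond. Signs aside, the labelled atoms bear about as much charge at the transition state as at the reactant end of the path. Of every 100 steps computed alike whose labelled atoms bear about as much charge, signs aside, at the transition state, acetonitrile in the conductor-like model lowers the barrier in 46, leaves it about the same in 36 and raises it in 18: this step is one of the 18 with the higher barrier; in SMD acetonitrile raises this step's barrier.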